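The question: how high is the barrier for the addition of `CC(C)[CH:4]=[O:5]` to `[CH2:6]=[CH:8][C:2](=[CH2:1])C#N`, and how far does that number differ from one level of theory to another?

At the saddle point the reacting atoms form a ring of six atoms, C1, C2, C8, C6, O5 and C4, and the shape of this transition state is endo. Two bonds form in this ring. C1-C4 joins the methylene end on C2, the carbon bearing the cyano group, to the aldehyde carbon. C6-O5 joins the other methylene end to the aldehyde oxygen. C2-C8 rises to a double bond, while C1-C2, C8-C6 and C4-O5 each drop to a single bond. The product `CC(C)[C@@H:4]1[CH2:1][C:2](C#N)=[CH:8][CH2:6][O:5]1` is a six-membered ring holding one oxygen, with the cyano group on C2 and the isopropyl group on C4.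

The saddle point and the minima on both sides were optimised at B3LYP-D3(BJ)/def2-SVP in the gas phase, and every other level here is a single point on those geometries. Two things are open. How high is the barrier at each level? And by how much does each level differ from the level of the geometries?

Energies are given in electronic energy at B3LYP-D3(BJ)/def2-SVP in the gas phase, unless something else is named, and a barrier is counted from the separated molecules. The calculation finds a 20.5 kcal/mol barrier in electronic energy above the separated molecules at B3LYP-D3(BJ)/def2-SVP in the gas phase. Between the two sides of the step stands a reaction energy of -28.4 kcal/mol in electronic energy between the separate, relaxed molecules of the two sides at B3LYP-D3(BJ)/def2-SVP in the gas phase.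

The other levels come one functional after another. The functional of the geometries comes first, in two variants. One variant yields a 29.3 kcal/mol barrier in electronic energy above the separated molecules at B3LYP/def2-SVP//B3LYP-D3(BJ)/def2-SVP in the gas phase. For the two sides it yields a reaction energy of -22.3 kcal/mol in electronic energy between the separate, relaxed molecules of the two sides at B3LYP/def2-SVP//B3LYP-D3(BJ)/def2-SVP in the gas phase. Set against B3LYP-D3(BJ)/def2-SVP, B3LYP/def2-SVP//B3LYP-D3(BJ)/def2-SVP raises the barrier, counted from the separated molecules, by 8.8 kcal/mol, both in electronic energy in the gas phase.

The second variant takes another basis set. It yields a 19.4 kcal/mol barrier in electronic energy above the separated molecules at B3LYP-D3(BJ)/6-31G(d)//B3LYP-D3(BJ)/def2-SVP in the gas phase. The two sides of the step stand at a reaction energy of -28.5 kcal/mol in electronic energy between the separate, relaxed molecules of the two sides at B3LYP-D3(BJ)/6-31G(d)//B3LYP-D3(BJ)/def2-SVP in the gas phase.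

A new functional comes next, on that same basis set and then on a second one. The first of these single points carries a 22.3 kcal/mol barrier in electronic energy above the separated molecules at M06-2X/6-31G(d)//B3LYP-D3(BJ)/def2-SVP in the gas phase. Its two sides give a reaction energy of -34.6 kcal/mol in electronic energy between the separate, relaxed molecules of the two sides at M06-2X/6-31G(d)//B3LYP-D3(BJ)/def2-SVP in the gas phase. Set against B3LYP-D3(BJ)/def2-SVP, M06-2X/6-31G(d)//B3LYP-D3(BJ)/def2-SVP raises the barrier, counted from the separated molecules, by 1.8 kcal/mol, both in electronic energy in the gas phase.

The second single point carries a 25.8 kcal/mol barrier in electronic energy above the separated molecules at M06-2X/def2-TZVP//B3LYP-D3(BJ)/def2-SVP in the gas phase. For the two sides there is a reaction energy of -29.2 kcal/mol in electronic energy between the separate, relaxed molecules of the two sides at M06-2X/def2-TZVP//B3LYP-D3(BJ)/def2-SVP in the gas phase. Set against B3LYP-D3(BJ)/def2-SVP, M06-2X/def2-TZVP//B3LYP-D3(BJ)/def2-SVP raises the barrier, counted from the separated molecules, by 5.3 kcal/mol, both in electronic energy in the gas phase.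

The remaining single point uses a third functional, on the basis set of the geometries. It carries a 24.2 kcal/mol barrier in electronic energy above the separated molecules at ωB97X-D/def2-SVP//B3LYP-D3(BJ)/def2-SVP in the gas phase. Its two sides give a reaction energy of -33.9 kcal/mol in electronic energy between the separate, relaxed molecules of the two sides at ωB97X-D/def2-SVP//B3LYP-D3(BJ)/def2-SVP in the gas phase. Set against B3LYP-D3(BJ)/def2-SVP, ωB97X-D/def2-SVP//B3LYP-D3(BJ)/def2-SVP raises the barrier, counted from the separated molecules, by 3.7 kcal/mol, both in electronic energy in the gas phase.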